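In `COC[N:3]=[N+:4]=[N-:7].C[C:2]#[C:9]c1ccoc1>>COC[n:3]1[n:4][n:7][c:2](C)[c:9]1-c1ccoc1`, the azide nitrogen N3 carries a methoxymethyl group and the alkyne carbon C9 carries a furan ring, while the other alkyne carbon, C2, carries a methyl group and the terminal nitrogen N7 carries nothing. Two bonds form, N3-C9 and N7-C2, and the product holds a new ring. The step drawn here, read from left to right, is a 1,3-dipolar cycloaddition of an azide to an alkyne.

The forecaster reasoned that an internal alkyne would react more slowly than a terminal one, with both ends substituted. It reasoned that the methyl group would add only weak activation. The forecaster also expected the methoxymethyl group and the furan ring to hinder each other on approach. The forecaster expected a large release of energy as the triple bond and the azide's cumulated double bonds gave way to a triazole with two new bonds. It argued that conjugation of the furan ring with the new ring would deepen this further.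

Unless something else is named, barriers are counted from the separated molecules and given in electronic energy, in the gas phase, at ωB97M-V/def2-TZVP//B3LYP-D3(BJ)/def2-SVP. For this saddle point the calculation gives a 19.8 kcal/mol barrier at ωB97M-V/def2-TZVP//B3LYP-D3(BJ)/def2-SVP in the gas phase, in electronic energy, above the separated molecules. On the height of this climb, the blind forecast of 26.0 kcal/mol for the barrier in electronic energy above the separated molecules at ωB97M-V/def2-TZVP//B3LYP-D3(BJ)/def2-SVP in the gas phase came out 6.2 kcal/mol too high.

Other kinds of energy describe the same saddle point. With zero-point energy added, the figure is a 20.6 kcal/mol barrier at ωB97M-V/def2-TZVP//B3LYP-D3(BJ)/def2-SVP in the gas phase, in electronic energy with zero-point energy, above the separated molecules. The enthalpy of activation is the heat taken up at constant pressure on going from the separated molecules to the saddle point. On that count the step shows a 20.1 kcal/mol barrier at ωB97M-V/def2-TZVP//B3LYP-D3(BJ)/def2-SVP in the gas phase, in enthalpy, above the separated molecules. Free energy brings a 34.5 kcal/mol barrier at ωB97M-V/def2-TZVP//B3LYP-D3(BJ)/def2-SVP in the gas phase, in free energy (harmonic, 1 atm), above the separated molecules. The low-mode treatment gives a 34.7 kcal/mol barrier at ωB97M-V/def2-TZVP//B3LYP-D3(BJ)/def2-SVP in the gas phase, in free energy (low modes after Grimme, 1 atm), above the separated molecules. A change of standard state gives a 32.6 kcal/mol barrier at ωB97M-V/def2-TZVP//B3LYP-D3(BJ)/def2-SVP in the gas phase, in free energy (harmonic, 1 M), above the separated molecules. Both changes applied give a 32.8 kcal/mol barrier at ωB97M-V/def2-TZVP//B3LYP-D3(BJ)/def2-SVP in the gas phase, in free energy (low modes after Grimme, 1 M), above the separated molecules.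

The geometries can also be kept while the level changes: the barrier in electronic energy above the separated molecules in the gas phase, always with the saddle point and the minima on both sides as optimised at B3LYP-D3(BJ)/def2-SVP, comes to 14.4 kcal/mol at B3LYP-D3(BJ)/def2-SVP, 22.7 kcal/mol at M06-2X/def2-TZVP, 18.0 kcal/mol at ωB97X-D/def2-SVP, 22.2 kcal/mol at ωB97X-D/def2-TZVP and 19.8 kcal/mol at ωB97M-V/def2-TZVP. Measured against the level of the geometries, from B3LYP-D3(BJ)/def2-SVP to ωB97X-D/def2-SVP//B3LYP-D3(BJ)/def2-SVP the barrier, counted from the separated molecules, rises by 3.6 kcal/mol; both barriers are in electronic energy in the gas phase. In the same comparison, from B3LYP-D3(BJ)/def2-SVP to ωB97X-D/def2-TZVP//B3LYP-D3(BJ)/def2-SVP the barrier, counted from the separated molecules, rises by 7.8 kcal/mol; both barriers are in electronic energy in the gas phase. The third comparison runs alike: from B3LYP-D3(BJ)/def2-SVP to M06-2X/def2-TZVP//B3LYP-D3(BJ)/def2-SVP the barrier, counted from the separated molecules, rises by 8.3 kcal/mol; both barriers are in electronic energy in the gas phase.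

Continuum solvent comes last: going from the gas phase to a conductor-like polarizable continuum model of toluene at B3LYP-D3(BJ)/def2-SVP, in electronic energy, raises the barrier, counted from the separated molecules, by 1.4 kcal/mol, and going from the gas phase to the SMD (solvation model based on density) continuum model of toluene at B3LYP-D3(BJ)/def2-SVP, in electronic energy, moves the barrier, counted from the separated molecules, by 0.8 kcal/mol: the two values count as about the same. For the second solvent, going from the gas phase to a conductor-like polarizable continuum model of acetonitrile at B3LYP-D3(BJ)/def2-SVP, in electronic energy, raises the barrier, counted from the separated molecules, by 2.4 kcal/mol, and going from the gas phase to the SMD (solvation model based on density) continuum model of acetonitrile at B3LYP-D3(BJ)/def2-SVP, in electronic energy, raises the barrier, counted from the separated molecules, by 1.8 kcal/mol.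

The step delivers a reaction energy of -65.3 kcal/mol at ωB97M-V/def2-TZVP//B3LYP-D3(BJ)/def2-SVP in the gas phase, in electronic energy, between the minima at the two ends of the path. The level of the geometries gives a reaction energy of -62.0 kcal/mol at B3LYP-D3(BJ)/def2-SVP in the gas phase, in electronic energy, between the minima at the two ends of the path. The step also shows a reaction energy of -74.5 kcal/mol at ωB97M-V/def2-TZVP//B3LYP-D3(BJ)/def2-SVP in the gas phase, in electronic energy, between the separate, relaxed molecules of the two sides. The blind forecast of -56.0 kcal/mol for the reaction energy in electronic energy between the separate, relaxed molecules of the two sides at ωB97M-V/def2-TZVP//B3LYP-D3(BJ)/def2-SVP in the gas phase came out 18.5 kcal/mol too high.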